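This case opens with the frontier orbitals of two molecules: partner A is `O=C([C:3]#[N+:9][S-:7])C(F)(F)F`, which bears C3, S7 and N9, and partner B is `COC[C:5](=[O:6])c1ncco1`, which bears C5 and O6. Partner A has the HOMO of partner A at -7.2 eV at B3LYP-D3(BJ)/def2-SVP and the LUMO of partner A at -3.6 eV at B3LYP-D3(BJ)/def2-SVP. Partner B has the HOMO of partner B at -6.9 eV at B3LYP-D3(BJ)/def2-SVP and the LUMO of partner B at -2.1 eV at B3LYP-D3(BJ)/def2-SVP. Which pairing of an occupied with an empty orbital lies closer in energy? The gap from the HOMO of partner B to the LUMO of partner A at B3LYP-D3(BJ)/def2-SVP, 3.3 eV, is smaller than the gap from the HOMO of partner A to the LUMO of partner B at B3LYP-D3(BJ)/def2-SVP, 5.1 eV.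

The step as drawn runs `O=C(C(F)(F)F)[C:3]#[N+:9][S-:7].COC[C:5](c1ncco1)=[O:6]>>COC[C@@:5]1(c2ncco2)[S:7][N:9]=[C:3](C(=O)C(F)(F)F)[O:6]1`. As drawn, from left to right, this step is a 1,3-dipolar cycloaddition of a nitrile sulfide to a carbonyl group. In partner A, C3 carries a trifluoroacetyl group and is joined to N9, which is joined to S7. In partner B, C5 is the carbonyl carbon, with O6 as its oxygen, and it carries a methoxymethyl group and an oxazole ring. Two bonds form, C3-O6 and S7-C5, and a ring closes through C3, N9, S7, C5 and O6. C3-N9 is drawn triple in partner A and double in the product, and O6-C5 drops to a single bond. How far has each new bond come at the saddle point? Is one of them further along than the other? Where does the saddle point lie between the two ends of the path? And how high is it, and where does the step end?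

The charges are IAO charges and the bond orders are of Wiberg's kind, in the IAO basis, at B3LYP-D3(BJ)/def2-SVP. The optimised structure has 1.95 Å for C3-O6 and 2.63 Å for S7-C5 at the transition state. The finished ring has C3-O6 at 1.37 Å at the product end of the path and S7-C5 at 1.90 Å. Turning to the saddle point's bond orders, the bond order of C3-O6 at the transition state, 0.32, and that of S7-C5, 0.27, are about the same. On average the two forming bonds stand at 31% of their change in bond order at the transition state, and C3-O6 and S7-C5 are about equally far along at the transition state. The two drawn multiple bonds show a bond order of 2.11 for C3-N9 at the transition state and a bond order of 1.51 for O6-C5. The saddle point is early, and along the path the bonds change in one stage.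

Now the energies. Unless the sentence names something else, read every energy as electronic energy at ωB97M-V/def2-TZVP on geometries from B3LYP-D3(BJ)/def2-SVP in the gas phase and every barrier as measured from the separated molecules. The calculation gives a 5.7 kcal/mol barrier at ωB97M-V/def2-TZVP//B3LYP-D3(BJ)/def2-SVP in the gas phase, in electronic energy, above the separated molecules. The step closes with a -43.1 kcal/mol reaction energy at ωB97M-V/def2-TZVP//B3LYP-D3(BJ)/def2-SVP in the gas phase, in electronic energy, between the separate, relaxed molecules of the two sides.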